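`O=S(c1c(non1)-c1ccccc1)(=O)[CH:5]=[CH2:7].F[C:2](F)F`

A: C5 bears the sulfonyl group and is joined to C7, the methylene end. The sulfonyl sulfur also holds a five-membered ring with two nitrogens and one oxygen, and that ring carries a phenyl group. C2, the radical centre, bears three fluorines. The step as drawn: `O=S(c1c(non1)-c1ccccc1)(=O)[CH:5]=[CH2:7].F[C:2](F)F>>c1cc(-c2nonc2S(=O)([CH:5][CH2:7][C:2](F)(F)F)=O)ccc1`.

B: Which bonds change?

A: C7-C2 forms, and C7-C5 drops to a single bond.

A: The step is an addition of a carbon radical to the methylene carbon of an alkene that bears a sulfonyl group.

B: What would one expect from the structures alone?

A: The forecaster reasoned that a strong carbon-carbon single bond replacing a weaker pi bond should make the step strongly exothermic, with an early transition state. It expected the reactant geometry to stay largely intact, so the forming bond should remain long. The pyramidal radical should need little reorganization at its center, which should ease the step.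

B: And the polarity?

A: The forecaster argued that the electrophilic radical meets an alkene drained by the sulfonyl group and its electron-poor ring. That mismatch should raise the barrier a little and would keep the forming bond from growing much longer. The weak binding of the partners should add to the height as well.

B: What does the saddle point look like?

A: The optimised structure has C7-C2 measuring 2.35 Å at the transition state. The guess of 2.35 Å for C7-C2 came out right to the printed digit.

B: And the carbon-carbon bond of the alkene?

A: The calculation shows C7-C5 of length 1.32 Å at the path's reactant end, C7-C5 measuring 1.34 Å at the saddle point and C7-C5 measuring 1.48 Å at the product end of the path.

B: How high does the barrier lie?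

A: Energies are gas-phase electronic energy, counted from the complex of both partners. The origin of the coordinates and energies is OrbMol v2, a neural network potential. The climb comes out as a 3.1 kcal/mol barrier. The blind guess of 5.0 kcal/mol for the barrier turned out 1.9 kcal/mol too high. One arrangement and conformer of the partners was followed, and a lower one is not ruled out.

B: And where does the step finish?

A: Computed, the step comes with a reaction energy of -37.4 kcal/mol, between the minima at either end. The potential was trained to match ωB97M-V with def2-TZVPD.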